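`CO[C:4]1=[CH:3][CH:6]=[CH:2]C1.N#C/[CH:8]=[CH:5]/Cl`

Bonds to keep straight: C4-C5 forms and C2-C8 forms. Nothing breaks outright. Inside the diene, C4-C3 drops to a single bond, C6-C2 drops to a single bond, and C3-C6 rises to a double bond. In the other molecule, C5-C8 drops to a single bond.

The whole step, with labels, is `CO[C:4]1=[CH:3][CH:6]=[CH:2]C1.N#C/[CH:8]=[CH:5]/Cl>>CO[C@@:4]12C[C@@H:2]([CH:6]=[CH:3]1)[C@@H:8](C#N)[C@@H:5]2Cl`. The diene `CO[C:4]1=[CH:3][CH:6]=[CH:2]C1` is a five-membered carbon ring; C4 carries the methoxy group, and C2 is the other end of the diene, with a ring methylene joining C2 and C4. The alkene `N#C/[CH:8]=[CH:5]/Cl` has the chlorine on C5 and the cyano group on C8. So the carbon with the methoxy group ends up bonded to the carbon with the chlorine, and C2 ends up bonded to the carbon with the cyano group. The product `CO[C@]12C=C[C@H](C1)[C@@H](C#N)[C@@H]2Cl` is bicyclic, with the methylene as a one-carbon bridge. At the saddle point the reacting atoms form a ring of six atoms, and the arrangement is endo.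

All stationary points, meaning the saddle point and the minima on both sides, were optimised at B3LYP-D3(BJ)/def2-SVP in the gas phase. The remaining levels are single points on those geometries.

Questions for these notes: how high is the barrier at the level of the geometries, what does each of the other levels give for it, and what do they give for the reaction energy?

Convention for later reference: unless something else is named, an energy here is an electronic energy at B3LYP-D3(BJ)/def2-SVP in the gas phase, and a barrier is counted from the separated molecules. The geometry's own level yields a barrier in electronic energy above the separated molecules at B3LYP-D3(BJ)/def2-SVP in the gas phase that comes to 10.5 kcal/mol. The matching number for the whole step is a reaction energy in electronic energy between the separate, relaxed molecules of the two sides at B3LYP-D3(BJ)/def2-SVP in the gas phase that comes to -24.6 kcal/mol.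

Now the same functional name with the dispersion term left off. That single point returns a barrier in electronic energy above the separated molecules at B3LYP/def2-SVP//B3LYP-D3(BJ)/def2-SVP in the gas phase that comes to 21.9 kcal/mol. On the size of that term, at B3LYP-D3(BJ)/def2-SVP, in electronic energy, the D3(BJ) dispersion term lowers the barrier, counted from the separated molecules, by 11.4 kcal/mol. The accompanying result is a reaction energy in electronic energy between the separate, relaxed molecules of the two sides at B3LYP/def2-SVP//B3LYP-D3(BJ)/def2-SVP in the gas phase that comes to -13.9 kcal/mol.

Then the other level in the same basis set. The calculation finds a barrier in electronic energy above the separated molecules at ωB97X-D/def2-SVP//B3LYP-D3(BJ)/def2-SVP in the gas phase that comes to 14.6 kcal/mol. As for the shift, set against B3LYP-D3(BJ)/def2-SVP, ωB97X-D/def2-SVP//B3LYP-D3(BJ)/def2-SVP raises the barrier, counted from the separated molecules, by 4.1 kcal/mol, both in electronic energy in the gas phase. Alongside it stands a reaction energy in electronic energy between the separate, relaxed molecules of the two sides at ωB97X-D/def2-SVP//B3LYP-D3(BJ)/def2-SVP in the gas phase that comes to -30.8 kcal/mol.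

The remaining level differs in both functional and basis set. Here the computed value is a barrier in electronic energy above the separated molecules at M06-2X/def2-TZVP//B3LYP-D3(BJ)/def2-SVP in the gas phase that comes to 15.9 kcal/mol. For the whole step this single point has a reaction energy in electronic energy between the separate, relaxed molecules of the two sides at M06-2X/def2-TZVP//B3LYP-D3(BJ)/def2-SVP in the gas phase that comes to -24.9 kcal/mol. As for the shift, set against B3LYP-D3(BJ)/def2-SVP, M06-2X/def2-TZVP//B3LYP-D3(BJ)/def2-SVP raises the barrier, counted from the separated molecules, by 5.4 kcal/mol, both in electronic energy in the gas phase.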